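The reaction as drawn is `FC(F)(F)[C:1]#[N+:7][O-:2].COC[C:3]#[CH:9]>>COC[c:3]1[c:1](C(F)(F)F)[n:7][o:2][cH:9]1`. The nitrile oxide `[O-:2][N+:7]#[C:1]C(F)(F)F` has a trifluoromethyl group directly on C1, an atom that gains a bond. In the alkyne `[CH:9]#[C:3]COC`, a methoxymethyl group sits on C3 and a hydrogen sits on C9. As drawn, N7 bears a formal positive charge and O2 a formal negative one, while C1-N7 and C3-C9 are triple bonds. Two bonds form, C1-C3 and O2-C9. The product `COCc1conc1C(F)(F)F` is a five-membered ring. The companion reaction, `C[C:1]#[N+:7][O-:2].COC[C:3]#[CH:9]>>COC[c:3]1[c:1](C)[n:7][o:2][cH:9]1`, carries a methyl group on C1, and that one group is the whole change between the two members.

From these structures the forecaster expected the group on C1 to act through the frontier orbitals of the dipole. The forecaster reasoned that the occupied orbital of the alkyne would interact chiefly with the unoccupied orbital of the dipole. It reasoned that a methyl group would raise the orbitals of the dipole slightly and widen the governing gap. The forecaster argued that a trifluoromethyl group would pull the unoccupied orbital down and tighten that gap. The forecaster expected the trifluoromethyl member to have the lower barrier, by a gap that it guessed from the structures.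

Unless the sentence names something else, read every energy as electronic energy at ωB97M-V/def2-TZVP on geometries from B3LYP-D3(BJ)/def2-SVP in the gas phase and every barrier as measured from the separated molecules. On the direction of the effect, the blind forecast that the trifluoromethyl member would have the lower barrier holds: the barrier in electronic energy above the separated molecules at ωB97M-V/def2-TZVP//B3LYP-D3(BJ)/def2-SVP in the gas phase for the trifluoromethyl member, 12.7 kcal/mol, is lower than that for the methyl member, 14.0 kcal/mol. The blind forecast of 3.0 kcal/mol for the gap by which the trifluoromethyl member would lie below the other, both barriers taken in electronic energy above the separated molecules at ωB97M-V/def2-TZVP//B3LYP-D3(BJ)/def2-SVP in the gas phase, came out 1.7 kcal/mol too large, which counts as a hit. Stated as a difference between the two members, the barrier in electronic energy above the separated molecules at ωB97M-V/def2-TZVP//B3LYP-D3(BJ)/def2-SVP in the gas phase of the trifluoromethyl member lies 1.3 kcal/mol below that of the methyl member.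

The transition states come next. By bond order is meant the Wiberg bond order in the IAO basis, at B3LYP-D3(BJ)/def2-SVP. The varied group stands on C1. The bonds to ask about are C1-C3, at that atom, and then O2-C9, at the other end of the dipole. C1-C3 and O2-C9 are about equally far along at the transition state of the trifluoromethyl member, and at the transition state of the methyl member, C1-C3 and O2-C9 are about equally far along. On the position along the path, the transition state is early in both members. Set side by side, the two members are about the same in the mean share of their change in bond order that the two forming bonds have made, the share of its change in bond order that C1-C3 has made, the share of its change in bond order that O2-C9 has made and the synchronicity, all at the transition state.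

For the end of the step, the reaction energy in electronic energy between the separate, relaxed molecules of the two sides at ωB97M-V/def2-TZVP//B3LYP-D3(BJ)/def2-SVP in the gas phase for the methyl member, -84.4 kcal/mol, is higher than that for the trifluoromethyl member, -91.3 kcal/mol. The final comparison returns to the barrier. The barrier in electronic energy above the separated molecules at B3LYP-D3(BJ)/def2-SVP in the gas phase for the methyl member, 9.0 kcal/mol, is higher than that for the trifluoromethyl member, 7.7 kcal/mol.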